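Take the reaction as drawn: `c1c(c(c(cc1OC)C)-c1cccc(c1)COc1ccc(S(=O)(=O)[C:5]2CC2)cc1)C.C(=O)(OC)[CH:8]=[CH2:9]>>[C:5]1(CC1)(S(c1ccc(OCc2cccc(c2)-c2c(cc(cc2C)OC)C)cc1)(=O)=O)[CH2:9][CH:8]C(=O)OC`. Begin with the reacting atoms and what they carry. The substrate has a three-membered ring. C5 belongs to that ring, bears the sulfonyl group and is drawn as a radical carbon. And the methyl acrylate? C8 carries the ester group, and C9 is the methylene end of the double bond. As drawn, the step is an addition of a carbon radical to an alkene that carries an acceptor group.

Now, which bonds change? C5-C9 forms, and this new bond joins the two molecules. C9-C8 drops to a single bond. In the product, C8 is drawn as the radical carbon, and it bears the ester group.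

Two questions are open for you here. How far apart are C5 and C9 at the saddle point, and how much has C9-C8 stretched there? For comparison, the alkene of the methyl acrylate has C9-C8 at 1.32 Å at the reactant end of the path. The computation shows C5-C9 of length 2.42 Å at the saddle point, and beside it a C9-C8 distance of 1.34 Å at the saddle point. On the other side of the step you meet a C5-C9 distance of 1.52 Å at the product end of the path and a C9-C8 distance of 1.48 Å at the path's end.

How high does the barrier lie, then? For what comes next, the measure is gas-phase free energy (298 K and 1 atm, low modes treated after Grimme), from the complex of the two partners. A neural network potential named OrbMol v2 provided both energies and geometries. The computed step has a 3.2 kcal/mol barrier. And where does it finish? The optimised structures give a -34.3 kcal/mol reaction energy from one end of the path to the other. The barrier is counted from one conformer and arrangement of the partners, and a lower one is not ruled out. The potential imitates ωB97M-V/def2-TZVPD.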